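`C1C[C@@H:2]([N:6]=[N+:3]=[N-:4])[C:1](C2CC2)=[CH:8]C1`

The bonds at stake are N4-C8, to be made, and N6-C2, to be broken, in `C1C[C@@H:2]([N:6]=[N+:3]=[N-:4])[C:1](C2CC2)=[CH:8]C1>>C1C[CH:2]=[C:1](C2CC2)[C@@H:8]([N:4]=[N+:3]=[N-:6])C1`. As drawn, from left to right, this step is a [3,3]-sigmatropic shift of an allylic azide (Winstein rearrangement). The two sides of this step are mirror images of one molecule, which a drawing without stereo marks does not show: the step is degenerate.

What is the molecule on the left? It is a cyclohexene: a six-membered carbon ring with its one double bond between C1 and C8. C2, next to C1, bears a hydrogen and the azide group, attached through N6. The azide chain runs from N6 over N3, which carries the positive formal charge, to N4, the open end, which carries the negative one.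

What else sits at the reacting carbons? C1, the middle carbon of the three, bears a cyclopropyl group and no hydrogen. C8 bears one hydrogen and is joined to a ring methylene group, and C2 is joined to another.

What is the molecule on the right? It is again a cyclohexene, with its double bond between C2 and C1 and the azide group on C8, attached through N4. N6 is the open end of this azide and carries the negative formal charge.

Which ring bonds differ as drawn? C2-C1 rises to a double bond. C1-C8 drops to a single bond.

Only the level of the energy changes: the geometries are those of B3LYP-D3(BJ)/def2-SVP; electronic energies in the gas phase are used throughout; each reaction energy is taken between the reactant and the product, each at its lowest located minimum. For this step the calculation gives a reaction energy of 0.0 kcal/mol at B3LYP-D3(BJ)/def2-SVP and of -0.1 kcal/mol at ωB97M-V/def2-TZVP; that is a shift of -0.1 kcal/mol. For this class (108 counted steps), the median shift is -1.6 kcal/mol and eight of ten fall between -2.5 kcal/mol and -0.5 kcal/mol; this step is not among those counted; it lies over that span. For a further step of this class, take 1.6 kcal/mol off the value at B3LYP-D3(BJ)/def2-SVP, and the result estimates its reaction energy at ωB97M-V/def2-TZVP, give or take 1.1 kcal/mol, as far as that span reaches from the median; it is the shift's spread that the margin measures: how near either level comes to the true value is another matter. Worked on this step, 0.0 kcal/mol less 1.6 kcal/mol makes -1.6 kcal/mol, against -0.1 kcal/mol at ωB97M-V/def2-TZVP; 1.5 kcal/mol apart, outside the margin.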